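The reactant as drawn, `C[C@H](c1cccc(C(F)(F)F)c1)[CH:9]=[O+:1][BH3-:6]`, has boron B6 bonded to the oxygen O1, and O1 is joined by a double bond to C9. B6 bears three hydrogens, and H6 is one of them. The drawing places a formal positive charge on O1 and a formal negative charge on B6. C9 holds one hydrogen of its own and is bonded to a carbon that bears a methyl group and an aryl ring; that ring carries a trifluoromethyl group. The product, `C[C@H](c1cccc(C(F)(F)F)c1)[CH2:9][O:1][BH2:6]`, has the former H6 on C9, and O1 is singly bonded to both C9 and B6.

As drawn, from left to right, this step is a hydride shift from boron to carbon in the Lewis adduct of a borane and a carbonyl compound.

On the drawing, H6-C9 forms and B6-H6 breaks, while C9-O1 drops to a single bond. Throughout, by bond order is meant the Wiberg bond order in the IAO basis, by charge the IAO charge, at B3LYP-D3(BJ)/def2-SVP.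

The forecaster reasoned that boron on O1 should make C9 strongly electrophilic. The forecaster argued that the tether should hold H6 close to C9. It reasoned that a very strong driving force should make the shift easy. The forecaster expected little entropic cost in a step confined to one molecule. From these grounds it guessed a barrier height above the adduct. The forecaster pictured B6-H6 as stretched only moderately at the transition state and H6-C9 as still long. It expected B6-H6 to be further along than H6-C9 in bond order.

What does the saddle point look like? The optimised structure has a single imaginary frequency of 229i cm-1. Its geometry shows 2.10 Å for H6-C9 and 1.24 Å for B6-H6 at the transition state. For the new bond, the forecast of 1.42 Å for H6-C9 came out 0.68 Å too short. The forecast of 1.34 Å for B6-H6 came out 0.10 Å too long, which counts as a hit. The ends of the path give the scale for these distances, with B6-H6 measuring 1.22 Å at the reactant end of the path and H6-C9 measuring 1.10 Å at the product end of the path.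

How far has each bond come? The two bonds to H6 carry a bond order of 0.06 for H6-C9 at the transition state and a bond order of 0.88 for B6-H6. The bonds around oxygen stand at a bond order of 1.53 for C9-O1 and a bond order of 0.53 for B6-O1. H6-C9 has made 4% of its change in bond order, and B6-H6 has made 9% of its change in bond order. The blind forecast that B6-H6 would be further along than H6-C9 at the transition state does not hold: B6-H6 and H6-C9 are about equally far along at the transition state. This is an early transition state, and the path runs in one stage.

And the charge on boron? The calculation places -0.25 e on B6 at the reactant end of the path and -0.20 e on B6 at the transition state.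

How high does the path climb? Barriers are counted from the reactant at its lowest located minimum; unless something else is named they are given in free energy (harmonic, 1 atm), in the gas phase, at PBE0-D3(BJ)/def2-TZVP//B3LYP-D3(BJ)/def2-SVP. The climb comes out as a 12.7 kcal/mol barrier in free energy (harmonic, 1 atm) above the reactant at its lowest located minimum at PBE0-D3(BJ)/def2-TZVP//B3LYP-D3(BJ)/def2-SVP in the gas phase. The blind forecast of 9.0 kcal/mol for the barrier in free energy (harmonic, 1 atm) above the reactant at its lowest located minimum at PBE0-D3(BJ)/def2-TZVP//B3LYP-D3(BJ)/def2-SVP in the gas phase came out 3.7 kcal/mol too low. The step ends with a reaction energy of -34.1 kcal/mol in free energy (harmonic, 1 atm) between the separate, relaxed molecules of the two sides at PBE0-D3(BJ)/def2-TZVP//B3LYP-D3(BJ)/def2-SVP in the gas phase.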